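The forecaster reasoned from `C=C[N:5]=[N+:1]=[N-:9].CCCC[C:4]#[CH:6]>>C=C[n:5]1[n:1][n:9][cH:6][c:4]1CCCC` that the alkyne had nothing to activate it and that the vinyl group would change the azide only slightly.

As drawn, from left to right, this step is a 1,3-dipolar cycloaddition of an azide to an alkyne.

Partner A is `C=C[N:5]=[N+:1]=[N-:9]`, which bears N1, N5 and N9, and partner B is `[CH:6]#[C:4]CCCC`, which bears C4 and C6.

On the left, the three nitrogens form a chain that runs N5, N1, N9, and the vinyl group stands on N5. The butyl chain stands on C4, and C6 is the end of the alkyne that carries a hydrogen. On the right, a five-membered ring holds all five of these atoms. Two bonds form, N5-C4 and N9-C6. No bond is drawn as breaking. C4-C6 is drawn triple on the left and as a ring bond on the right, and N1-N9 ends up inside the ring as well. The butyl chain and the vinyl group finish on neighbouring ring atoms.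

From there the forecaster went on to the two ends of the azide. The forecaster thought the vinyl group would draw on N5 and leave that nitrogen less willing to attack, while N9 should be the better electrophile. The forecaster thought C6 was the less obstructed and more polarizable end of the alkyne, and it reasoned that N9-C6 should therefore be the shorter forming bond at the transition state. The forecaster expected the butyl chain and the vinyl group to get in each other's way, and it reasoned that this would hold N5-C4 back and leave it the longer of the two. It expected that same contact to add to the barrier, and it thought the plain alkyl alkyne would give no help either. The forecaster concluded that the transition state would be early, and it reasoned that the geometry should still look more like the separated partners than the ring.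

Now the calculation. The path has a single stage.

The two new bonds come next. The optimised structure has N5-C4 at 2.25 Å at the transition state. The forecast of 2.35 Å for N5-C4 proved 0.10 Å too long, which counts as a hit. The other end of the azide gives N9-C6 at 2.12 Å. The forecast of 2.15 Å for N9-C6 proved 0.03 Å too long, which counts as a hit. For comparison, the same path ends with N5-C4 at 1.37 Å at the product end of the path and N9-C6 at 1.37 Å.

Distances are one measure of how far the atoms have come, and electrons are another. Charges are IAO charges and bond orders are Wiberg bond orders in the IAO basis, at B3LYP-D3(BJ)/def2-SVP. Back at the saddle point, the calculation shows N5-C4 with a bond order of 0.24 at the transition state and N9-C6 with a bond order of 0.33. Within the partners, the same structure has C4-C6 with a bond order of 2.53 and N1-N9 with a bond order of 2.11. On charge, partner B has given up 0.07 e of charge at the transition state, and partner A has taken up 0.07 e of charge at the transition state.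

How far along is the structure as a whole? N5-C4 stands at 20% of its change in bond order at the transition state, and N9-C6 stands at 25% of its change in bond order. The two forming bonds have made 22% of their change in bond order on average. The pair shows a synchronicity of 0.89 at the transition state. The blind forecast that the transition state would be early holds: this is an early transition state.

That leaves the energy. Energies are given in electronic energy at B3LYP-D3(BJ)/def2-TZVP//B3LYP-D3(BJ)/def2-SVP in the gas phase and a barrier is counted from the complex of the two partners, unless something else is named. Over the whole step, the calculation arrives at a reaction energy that comes to -60.5 kcal/mol between the minima at the two ends of the path, in electronic energy at B3LYP-D3(BJ)/def2-TZVP//B3LYP-D3(BJ)/def2-SVP in the gas phase. The climb to the saddle point is a barrier that comes to 20.7 kcal/mol above the complex of the two partners, in electronic energy at B3LYP-D3(BJ)/def2-TZVP//B3LYP-D3(BJ)/def2-SVP in the gas phase. The blind forecast of 26.0 kcal/mol for the barrier in electronic energy above the complex of the two partners at B3LYP-D3(BJ)/def2-TZVP//B3LYP-D3(BJ)/def2-SVP in the gas phase proved 5.3 kcal/mol too high.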